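`C[C:1]#[N+:4][S-:3].COC(=O)O[CH:8]=[C:7](C)C>>COC(=O)O[C@@H:8]1[S:3][N:4]=[C:1](C)[C:7]1(C)C`

`[CH:1]#[N+:4][S-:3].COC(=O)O[CH:8]=[C:7](C)C>>COC(=O)O[C@H:8]1[S:3][N:4]=[CH:1][C:7]1(C)C`

As drawn, from left to right, either reaction is a 1,3-dipolar cycloaddition of a nitrile sulfide to an alkene.

Both the methyl member and the hydrogen member take the same alkene as partner. Its double bond joins C7 and C8: C7 carries two methyl groups, and C8 carries one hydrogen atom and a methyl carbonate group, attached through an oxygen atom. The other partner in each reaction is a nitrile sulfide, a chain of C1, N4 and S3, drawn with a triple bond C1-N4, a formal positive charge on N4 and a formal negative charge on S3. In both members two bonds form, C1-C7 and S3-C8, and no bond breaks as drawn. C7-C8 drops to a single bond, and C1-N4, drawn triple in the nitrile sulfide, is drawn double in the product. Each product is a neutral five-membered ring of one sulfur, one nitrogen and three carbon atoms. In this ring S3 is bonded to N4 and C8, and C7 still carries its two methyl groups. The one group that differs sits on C1, directly on an atom of the new bond C1-C7: the methyl member has a methyl group there, the hydrogen member a hydrogen atom. In each product that group stands on C1, the ring carbon double-bonded to N4.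

A barrier means, for both members, the height above the separated molecules; every barrier below is an electronic energy at B3LYP-D3(BJ)/def2-SVP; each structure is the one optimised in the gas phase, with the solvent model added by a single-point calculation; which barrier is the lower is said only for gaps over 1.0 kcal/mol.

The barriers in the gas phase are 8.2 kcal/mol for the methyl member and 6.2 kcal/mol for the hydrogen member: the two lie 2.0 kcal/mol apart, and the hydrogen member has the lower barrier.

In a conductor-like polarizable continuum model of toluene the calculation gives 10.0 kcal/mol for the methyl member and 7.5 kcal/mol for the hydrogen member: the two lie 2.5 kcal/mol apart, and the hydrogen member has the lower barrier.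

The change from the gas phase to the conductor-like model of toluene moves the methyl member's barrier by +1.8 kcal/mol and the hydrogen member's by +1.3 kcal/mol; with its sign, as the hydrogen member's barrier less the methyl member's, the gap reads -2.0 kcal/mol and then -2.5 kcal/mol: a move of 0.5 kcal/mol.

For the 522 pairs counted in this class, which 364 reactions make up, a gap moves by 0.3 kcal/mol in the median where a barrier moves by 1.5 kcal/mol (sizes alone), and by 0.6 kcal/mol or less in eight pairs of ten; of the 284 pairs whose gap is called in the gas phase, the order in the conductor-like model of toluene is the same in 258, the reverse in none and too close to call in 26; the count takes in this pair too.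

When a further pair of the class is taken up, the gap in the conductor-like model of toluene is estimated as the gap in the gas phase, plus or minus 0.6 kcal/mol in eight cases of ten; a single barrier is another matter: its median move, 1.5 kcal/mol, is at least twice the gap's, 0.3 kcal/mol; how true the continuum model is lies outside these numbers.

Worked on this pair: a move of 0.5 kcal/mol, within the allowance of 0.6 kcal/mol; the hydrogen member has the lower barrier in the gas phase and in the conductor-like model of toluene alike: the order holds.

How often such an estimate holds was counted on some computed cases of the class; for further cases it may hold less often.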